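The forecaster could see two drawn molecules, the ring they close to, and the list of bonds that change; it could see no energy, no distance and no geometry from any calculation. To fix the names, partner A is `C=CC[N+:2](=[CH2:1])[O-:4]`, which bears C1, N2 and O4, and partner B is `[CH2:3]=[CH:8][Se]C`, which bears C3 and C8. The product is `C=CC[N:2]1[CH2:1][C@H:8]([Se]C)[CH2:3][O:4]1`, a ring of five atoms as drawn. Two new bonds are needed to make it. C1-C8 forms between the methylene carbon of partner A and the selenium-bearing carbon of partner B. O4-C3 forms between the oxygen of partner A and the terminal methylene carbon of partner B.

The forecaster reasoned that the unsubstituted carbon end of partner A would make that molecule reactive. It thought that the selenium lone pair would push electron density toward C3, so that C3 should be the nucleophilic end of the alkene. The forecaster judged the joining of C3 to oxygen to be the less natural pairing, and it expected this mismatch to offset part of the ease of the addition. It also expected a cost from selenium sitting on the carbon that must approach C1. The forecaster concluded that the climb from the complex should be neither trivial nor the smallest one available. For the geometry, the forecaster expected the bond to oxygen to be the more advanced of the two, since the alkene density was thought to lie at C3. It expected the carbon-carbon contact to be stretched by the substituent on C8. Overall the transition state should be neither early nor late, to the forecaster.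

Now to the optimised saddle point, where the reacting atoms form a ring of five atoms in the exo arrangement. Its carbon-carbon contact has C1-C8 at 2.14 Å at the transition state. On that distance, the forecast of 2.25 Å for C1-C8 is 0.11 Å longer than the calculated value and counts as a hit. The contact to oxygen comes out with O4-C3 at 2.11 Å. The forecast of 2.10 Å for O4-C3 is 0.01 Å shorter than the calculated value and counts as a hit.

How far have the two bonds come at this point? A convention is needed for that: by bond order is meant the Wiberg bond order in the IAO basis, by charge the IAO charge, at B3LYP-D3(BJ)/def2-SVP. By this count, C1-C8 stands at 42% of its change in bond order at the transition state, and O4-C3 stands at 39% of its change in bond order. As to where the saddle point lies on the path, the blind forecast that the transition state would be central holds: the saddle point is central.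

That leaves the height of the climb. For the energies, the level is ωB97M-V/def2-TZVP//B3LYP-D3(BJ)/def2-SVP in the gas phase and the energies are given in electronic energy, unless something else is named; a barrier is counted from the complex of the two partners. The calculation arrives at a barrier of 21.8 kcal/mol in electronic energy above the complex of the two partners at ωB97M-V/def2-TZVP//B3LYP-D3(BJ)/def2-SVP in the gas phase. Set against this number, the blind forecast of 12.5 kcal/mol for the barrier in electronic energy above the complex of the two partners at ωB97M-V/def2-TZVP//B3LYP-D3(BJ)/def2-SVP in the gas phase lies 9.3 kcal/mol under the calculated value.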